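A: Start with `C/[N:1]=[C:6](/C)[C:9](=[O:4])[NH:3]O`. N1 is an imine nitrogen with a methyl group, doubly bonded to C6, which carries a methyl group of its own. C6 is joined to the carbonyl carbon C9, C9 is doubly bonded to O4, and the amide nitrogen N3 on C9 bears a hydrogen and a hydroxyl group.

B: And the product?

A: `C[N:1]([C:6](C)=[C:9]=[O:4])[NH:3]O`. The hydroxylamino nitrogen has moved from carbon to nitrogen. N3-N1 forms and N3-C9 breaks. C9-C6 rises to a double bond, and C6-N1 drops to a single bond. What remains at C6, C9 and O4 is drawn as a ketene.

B: So N1, C6, C9 and N3 are the reacting atoms, and they form a ring of four atoms at the transition state. What would one say from the drawing alone?

A: The forecaster reasoned that cutting an amide bond with no outside partner should be costly. It reasoned that two nitrogens with lone pairs would offer no complementary charges to draw the new bond closed. The forecaster thought the four-centre geometry would give poor overlap, so it expected a high barrier.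

B: Position and sequence?

A: The forecaster judged that a ketene and a weak nitrogen-nitrogen bond in place of an amide should lie well above the reactant, so the saddle point was expected to be late. It expected the cleavage to run ahead of the bond making. The forecaster argued that the ketene fragment could steady itself as the amide bond stretches, whereas the new bond would repay nothing until almost complete. It expected one saddle and no intermediate.

B: Then the conventions, before any values.

A: For the energies, what follows is electronic energy at B3LYP-D3(BJ)/def2-SVP in the gas phase wherever nothing else is named, with each barrier counted from the minimum at the reactant end of the path. For the bonds, the bond orders are of Wiberg's kind, in the IAO basis.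

B: Go to the top of the path and look at both bonds to N3.

A: 36% into the stretch of the path in which the bonds change, the electronic energy at B3LYP-D3(BJ)/def2-SVP in the gas phase stands at 72.7 kcal/mol above the minimum at the reactant end of the path; N3-N1 is 1.82 Å long (bond order 0.59), N3-C9 is 1.56 Å long (0.78).

B: Is that point the saddle itself?

A: Yes, the transition state lies at 36% of the stretch of the path in which the bonds change. On its place, the blind forecast that the transition state would be late does not hold: judged by how far the bond changes have come, the transition state is central.

B: How high is it, stated as a barrier?

A: The path's own level yields a barrier of 72.7 kcal/mol in electronic energy above the minimum at the reactant end of the path at B3LYP-D3(BJ)/def2-SVP in the gas phase. A second level on the same geometry gives a barrier of 75.8 kcal/mol in electronic energy above the minimum at the reactant end of the path at ωB97M-V/def2-TZVP//B3LYP-D3(BJ)/def2-SVP in the gas phase.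

B: Against the estimate?

A: The blind forecast of 47.0 kcal/mol for the barrier in electronic energy above the minimum at the reactant end of the path at B3LYP-D3(BJ)/def2-SVP in the gas phase came out 25.7 kcal/mol too low.

B: Now move toward the product end and watch the bond from N3 to the carbonyl carbon.

A: 75% into the stretch of the path in which the bonds change, the electronic energy at B3LYP-D3(BJ)/def2-SVP in the gas phase stands at 58.3 kcal/mol above the minimum at the reactant end of the path; N3-N1 is 1.48 Å long (bond order 0.93), N3-C9 is 1.92 Å long (0.35).

B: Is there any break in the descent, any resting place?

A: Concerning the shape of the path, the blind forecast that the path would run in one stage holds: the path has a single stage.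

B: Which leaves the sequence of the two bonds at N3.

A: At the saddle, N3-N1 is further along than N3-C9 at the transition state. Along the stretch, N3-N1 is half changed at 34% of the stretch of the path in which the bonds change, and N3-C9 is half changed at 49% of that stretch. Now the sequence as a whole: the blind forecast that N3-C9 would change before N3-N1 along the path is one that the numbers lean against: they put N3-N1 ahead, though not by enough on every measure for a firm call.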